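`C/[N+:1]([CH2-:6])=[CH:8]/C#N.C[C:7](C)=[CH2:3]`

A cyano group and one hydrogen sit on C8 of `C/[N+:1]([CH2-:6])=[CH:8]/C#N`, with a methyl group on the neighbouring N1, which also bears the methylene end C6; N1 carries the formal positive charge and C6 the formal negative charge. In `C[C:7](C)=[CH2:3]` the alkene carbon C7 bears two methyl groups, and its partner C3 is a methylene end with two hydrogens. The product is `C[N:1]1[CH2:6][C:7](C)(C)[CH2:3][C@@H:8]1C#N`. The step drawn here, read from left to right, is a 1,3-dipolar cycloaddition of an azomethine ylide to an alkene.

Two bonds form between the partners: C8-C3 joins the cyano-bearing carbon of the ylide to the methylene end of the alkene, and C6-C7 joins the methylene end of the ylide to the carbon with the two methyl groups. C3-C7 drops to a single bond. The double bond drawn at N1 in the ylide is a single bond in the product, and the formal charges on N1 and C6 are gone. The product ring has five atoms: N1, C6, C7, C3 and C8. C8 is drawn with a defined configuration in the product.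

The geometries are those optimised in the gas phase, and a solvent model enters by single-point energies on them; barriers are heights above the separated molecules; the barriers told here are electronic energies, all at B3LYP-D3(BJ)/def2-SVP. The barrier of this step is 2.9 kcal/mol in the gas phase, 4.5 kcal/mol in a conductor-like polarizable continuum model of toluene: a change of +1.6 kcal/mol. In the class as counted, 112 steps, the median shift of the barrier is +1.3 kcal/mol; eight of ten lie between +1.0 kcal/mol and +1.9 kcal/mol; this step is one of the counted; it lies within that span. For a further step that belongs to this class, to get the barrier in the conductor-like model of toluene, add 1.3 kcal/mol to the one in the gas phase, the margin being 0.6 kcal/mol, the farthest that the span runs from its median; no error of a continuum model is in that margin, only the spread of the shift. With this step's own numbers the rule reads 2.9 kcal/mol plus 1.3 kcal/mol, or 4.2 kcal/mol, while the conductor-like model of toluene gives 4.5 kcal/mol; the gap, 0.3 kcal/mol, lies inside the margin; without the 1.3 kcal/mol of the rule the gap is 1.6 kcal/mol.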